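Which bonds have to be made and broken in `[CH:2]#[N+:8][CH2-:6].CCOC(=O)[CH:7]=[C:3](C)C>>CCOC(=O)[C@H:7]1[CH:2]=[N:8][CH2:6][C:3]1(C)C`? C2-C7 and C6-C3 form, and no bond breaks outright. C7-C3 drops to a single bond, and C2-N8 drops from a triple to a double bond. The step drawn here, read from left to right, is a 1,3-dipolar cycloaddition of a nitrile ylide to an alkene.

I read the partners atom by atom. In `[CH:2]#[N+:8][CH2-:6]`, C2 is the terminal carbon and carries one hydrogen. N8 stands in the middle with the formal plus charge, and C6 is the methylene end with the formal minus charge. In `CCOC(=O)[CH:7]=[C:3](C)C`, C7 carries the ester group and one hydrogen, and C3 carries two methyl groups. C7 joins C2 and C3 joins C6, so a ring closes. I count its atoms in `CCOC(=O)[C@H:7]1[CH:2]=[N:8][CH2:6][C:3]1(C)C`: C7, C2, N8, C6, C3. That makes a five-membered ring, with the ester group on C7 and both methyl groups on C3.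

Now the calculation. I take the saddle point and the minima on both sides as optimised at B3LYP-D3(BJ)/def2-SVP. The transition state is s-cis: the non-reacting carbonyl group on C7 has its oxygen on the same side of its bond to C7 as the double bond C7-C3. Every other level I use is a single point on those geometries.

Three things are open. How high is the barrier at the geometry's own level? What reaction energy stands beside it? And if I keep the geometries and change the level alone, how far does each number differ?

I fix the convention now: the level is B3LYP-D3(BJ)/def2-SVP in the gas phase and the energies are given in electronic energy, unless something else is named; a barrier is counted from the separated molecules.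

I start at home. The step has a barrier of 5.2 kcal/mol at B3LYP-D3(BJ)/def2-SVP in the gas phase, in electronic energy, above the separated molecules. Across the whole step I note a -64.8 kcal/mol reaction energy at B3LYP-D3(BJ)/def2-SVP in the gas phase, in electronic energy, between the separate, relaxed molecules of the two sides. Every shift from here on is counted against that barrier.

I take B3LYP/6-31G(d) next. What does it give for the barrier? I get a barrier of 12.0 kcal/mol at B3LYP/6-31G(d)//B3LYP-D3(BJ)/def2-SVP in the gas phase, in electronic energy, above the separated molecules. How big is the shift? In electronic energy in the gas phase, the change from B3LYP-D3(BJ)/def2-SVP to B3LYP/6-31G(d)//B3LYP-D3(BJ)/def2-SVP raises the barrier, counted from the separated molecules, by 6.8 kcal/mol. For the reaction itself, I write down a -58.7 kcal/mol reaction energy at B3LYP/6-31G(d)//B3LYP-D3(BJ)/def2-SVP in the gas phase, in electronic energy, between the separate, relaxed molecules of the two sides.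

Now I turn to ωB97X-D/def2-SVP and ask the same questions in the same order. This time the step has a barrier of 7.8 kcal/mol at ωB97X-D/def2-SVP//B3LYP-D3(BJ)/def2-SVP in the gas phase, in electronic energy, above the separated molecules. In electronic energy in the gas phase, the change from B3LYP-D3(BJ)/def2-SVP to ωB97X-D/def2-SVP//B3LYP-D3(BJ)/def2-SVP raises the barrier, counted from the separated molecules, by 2.6 kcal/mol. The two sides of the reaction are separated by a -74.6 kcal/mol reaction energy at ωB97X-D/def2-SVP//B3LYP-D3(BJ)/def2-SVP in the gas phase, in electronic energy, between the separate, relaxed molecules of the two sides.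

One level remains, ωB97X-D/def2-TZVP. I record a barrier of 9.8 kcal/mol at ωB97X-D/def2-TZVP//B3LYP-D3(BJ)/def2-SVP in the gas phase, in electronic energy, above the separated molecules. In electronic energy in the gas phase, the change from B3LYP-D3(BJ)/def2-SVP to ωB97X-D/def2-TZVP//B3LYP-D3(BJ)/def2-SVP raises the barrier, counted from the separated molecules, by 4.6 kcal/mol. For the whole step, the calculation returns a -70.0 kcal/mol reaction energy at ωB97X-D/def2-TZVP//B3LYP-D3(BJ)/def2-SVP in the gas phase, in electronic energy, between the separate, relaxed molecules of the two sides.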